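The reaction `[H]/[N:1]=[CH:5]/C.N[CH:2]=[O:6]>>C[CH:5]1[O:6][CH:2](N)[NH:1]1` has a methyl group on the imine carbon C5 and an amino group on the carbonyl carbon C2. A carbon-nitrogen bond forms, a carbon-oxygen bond forms, a carbon-nitrogen double bond becomes a single bond and a carbon-oxygen double bond becomes a single bond: this pattern the step shares with the other members of its class, steps that start from two molecules, all from a public data set, all recomputed alike. Membership goes by the changing bonds and by which of them share an atom, not by what else the molecules bear; the largest member has 9 non-hydrogen atoms. One molecule, ethanimine, `[H]/[N:1]=[CH:5]/C`, has a double bond between N1 and C5; N1 bears one hydrogen, and C5 bears a hydrogen beside the methyl group. The other, formamide, `N[CH:2]=[O:6]`, has a double bond between C2 and O6; C2 bears a hydrogen beside the amino group, and O6 is terminal. Each molecule brings one double bond from carbon to a heteroatom, and the pairing between them is crossed: the nitrogen of the imine attaches to the carbonyl carbon, and the carbonyl oxygen attaches to the imine carbon. N1-C2 forms and C5-O6 forms, two new bonds between the molecules. In the same step C2-O6 drops to a single bond and C5-N1 drops to a single bond. At the saddle point N1, C2, O6 and C5 form a ring of four atoms. The product, `C[CH:5]1[O:6][CH:2](N)[NH:1]1`, holds a ring of four atoms in which O6 and N1 each link C2 to C5; N1 bears its hydrogen and two carbons, and O6 bears two carbons. Geometries from B3LYP-D3(BJ)/def2-SVP; on them electronic energies in the gas phase, barriers from the separated molecules. 45.4 kcal/mol at M06-2X/def2-TZVP, 44.8 kcal/mol at ωB97M-V/def2-TZVP: this step's barrier moves by -0.6 kcal/mol between the two. Among the 88 steps of its class computed alike the median move is -1.5 kcal/mol; between -2.3 kcal/mol and -0.9 kcal/mol lie eight of ten: this step lies over the upper end of that span. With the median of the class added, the barrier at M06-2X/def2-TZVP met the one at ωB97M-V/def2-TZVP within 0.8 kcal/mol in eight of ten or more of the counted steps; the same sum and allowance serve for a next step computed alike. With nothing added this step's barriers at M06-2X/def2-TZVP and at ωB97M-V/def2-TZVP lie 0.6 kcal/mol apart; once the median is added the distance is 0.9 kcal/mol (the sum: 43.9 kcal/mol): outside the allowance; for this one step adding the median widens the miss. This step belongs to the 88 steps counted.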